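`[CuH:1]<-1<-2(<-[P](C)(c3c(cccc3)[P]1(C)C)C)<-[CH2:4]=[CH:3]2CO[C@H](C)C1=CC(C)(C)Nc2c1cc(-c1ccccc1OC)cc2`

Both phosphorus atoms stay on Cu1 on both sides of the step, and the benzene ring that joins them stays with them. The ether oxygen, the methyl-bearing carbon beside it and the fused nitrogen ring system with its methoxyphenyl group also pass through untouched. The step, from the complex with its alkene to the alkyl complex, is this: `[CuH:1]<-1<-2(<-[P](C)(c3c(cccc3)[P]1(C)C)C)<-[CH2:4]=[CH:3]2CO[C@H](C)C1=CC(C)(C)Nc2c1cc(-c1ccccc1OC)cc2>>[Cu:1]<-1(<-[P](c2ccccc2[P]1(C)C)(C)C)[CH2:4][CH2:3]CO[C@@H](C1c2cc(ccc2NC(C)(C)C=1)-c1c(cccc1)OC)C`. In the starting complex Cu1 carries bis(dimethylphosphino)benzene. Besides the phosphorus atoms, Cu1 carries the hydrogen H1 and holds the alkene C3-C4 side-on; C3 bears the ether chain, and C4 is a terminal methylene. The step is an insertion of an alkene into a copper-hydrogen bond that leaves copper on the end carbon. In the drawing C3-H1 forms while Cu1-H1 and Cu1-C3 break. The atoms in motion are therefore the ones around Cu1: H1, C3 and C4.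

The drawing leaves several matters open. Which way does the hydrogen add, and what settled that? The drawing set the direction of addition, the calculation did not choose it, and the direction with Cu1 on C3 is not covered here. Was any other part of the molecule put to the test? No other reactive group of the molecule was tried. Which spin state does the complex carry? All three points were computed as singlets.

The origin of both energies and geometries is OrbMol v2 (a neural network potential); the potential was trained to reproduce ωB97M-V/def2-TZVPD, and a small network, taught at that level on copper hydride insertions that leave copper on the inner carbon and on like steps at other metals, but on none that leave copper on the end carbon, corrected both geometries and energies. What holds H1 in the transition state? Cu1-H1 goes from 1.58 Å before the step to 1.62 Å in the transition state, and C3-H1 is 1.63 Å at the transition state. What becomes of the alkene and its hold on the metal? Before the step Cu1-C3 is 2.15 Å, at the transition state 2.09 Å; before the step C3-C4 is 1.36 Å, at the saddle point 1.43 Å. After the step the connections read Cu1-C4 and C4-C3, with a methylene on copper and a second methylene carrying the ether chain. Bond lengths at the end are not given, as too few were checked.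

What does the step cost, and what does it return? Gas-phase electronic energy is meant, counted from the first minimum. The path from the side-on complex involves a climb of 11.3 kcal/mol to the saddle point. The barrier is that of a single initial conformer. The end lies 15.4 kcal/mol below the start, with 26.7 kcal/mol for the reverse step. One caution applies to these figures: the electronic energies include no zero-point energy, and a hydrogen moves in this step.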